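What does the drawing itself say? The 3-nitrophenyl member runs as `C/[N:7]=[CH:1]/[CH:8]=[C:3](/c1cccc([N+](=O)[O-])c1)[CH3:9]>>C[NH:7]/[CH:1]=[CH:8]\[C:3](c1cccc([N+](=O)[O-])c1)=[CH2:9]`, and its partner `C/[N:7]=[CH:1]/[CH:8]=[C:3](\[CH3:9])C#N` carries a cyano group at the same place. H9 leaves C9 and ends on N7. As drawn, the H9-C9 bond breaks and the H9-N7 bond forms, while C9-C3 and C8-C1 rise to double bonds and C3-C8 and C1-N7 drop to single bonds. The group that is changed stands on C3. C3 is bonded to C9, the carbon that gives up H9, and to C8. The 3-nitrophenyl group is joined to C3 by a ring carbon, and the cyano group by its own carbon.

What should such a change do? The forecaster assumed that both groups were acceptors. The forecaster argued that both would stabilise reactant and product alike and that the transition state would decide the difference. It reasoned that the aryl ring would be twisted out of the plane of the chain. It expected the nitro group to be a remote spectator. The forecaster pictured the small, linear cyano group staying in full communication with the pi system throughout the shift. The forecaster concluded that the cyano member would have the lower barrier, and it guessed a figure for the gap.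

Unless something else is named, barriers are counted from the reactant at its lowest located minimum and given in electronic energy, in the gas phase, at ωB97M-V/def2-TZVP//B3LYP-D3(BJ)/def2-SVP. Now the two barriers. The blind forecast that the cyano member would have the lower barrier does not hold: the barrier in electronic energy above the reactant at its lowest located minimum at ωB97M-V/def2-TZVP//B3LYP-D3(BJ)/def2-SVP in the gas phase for the 3-nitrophenyl member, 27.4 kcal/mol, is lower than that for the cyano member, 31.2 kcal/mol. As for the size of the gap, the blind forecast of 1.5 kcal/mol for the gap by which the cyano member would lie below the other, both barriers taken in electronic energy above the reactant at its lowest located minimum at ωB97M-V/def2-TZVP//B3LYP-D3(BJ)/def2-SVP in the gas phase, came out 5.3 kcal/mol too large. With the cyano group on C3, the barrier in electronic energy above the reactant at its lowest located minimum at ωB97M-V/def2-TZVP//B3LYP-D3(BJ)/def2-SVP in the gas phase of the cyano member lies 3.8 kcal/mol above that of the 3-nitrophenyl member.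

What has to be known next is how each transition state is built. The bond orders are of Wiberg's kind, in the IAO basis, at B3LYP-D3(BJ)/def2-SVP. C9 stands next to the changed group, and the bond to ask about is H9-C9, then H9-N7. How long are these two bonds in each member, how far have they come, and how evenly do they change? The two members are about the same in the H9-N7 distance, the H9-C9 distance, the mean share of their change in bond order that the two forming and breaking bonds have made and the synchronicity, all at the transition state. And within each member, how do the two bonds stand against each other? H9-C9 and H9-N7 are about equally far along at the transition state of the 3-nitrophenyl member, and at the transition state of the cyano member, H9-C9 and H9-N7 are about equally far along. Where on the path do the saddle points lie? The transition state is central in both members.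

Where does the step end? The reaction energy in electronic energy between the reactant and the product, each at its lowest located minimum at ωB97M-V/def2-TZVP//B3LYP-D3(BJ)/def2-SVP in the gas phase for the 3-nitrophenyl member, 1.7 kcal/mol, and that for the cyano member, 2.4 kcal/mol, are about the same. One check remains: what does the level of the geometries give for the barriers? The barrier in electronic energy above the reactant at its lowest located minimum at B3LYP-D3(BJ)/def2-SVP in the gas phase for the 3-nitrophenyl member, 24.2 kcal/mol, is lower than that for the cyano member, 26.4 kcal/mol.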